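`CC1(C)CCC[C@]2(C)[C@@H](c3ccoc3)[C:6](=[O:5])[C@@H]3O[C@]312.[RuH:4]<-1<-2<-3<-4<-56(<-[NH2:1]CC[N]6S(c6ccc(C)cc6)(=O)=O)<-[cH]6[c]5(C)[cH]4[c]1([cH]3[c]62C)C>>CC1(C)CCC[C@]2(C)[C@@H](c3ccoc3)[C@@H:6]([OH:5])[C@@H]3O[C@]312.[Ru:4]<-1<-2<-3<-4<-56(<-[cH]7[c]5([cH]1[c]2(C)[cH]4[c]37C)C)[NH:1]CC[N]6S(c1ccc(C)cc1)(=O)=O`

By the drawing, C6-H4 and O5-H1 form while Ru4-H4 and N1-H1 break. What happens here is the reduction of a carbonyl group by a ruthenium hydride and the amine bound beside it. At the start Ru4 carries mesitylene and a tosylated ethylenediamine. The source of both geometries and energies is OrbMol v2 (a neural network potential). Beside these ligands the metal holds the hydride H4, and the amine nitrogen N1 holds the proton H1. The ketone carbon C6, with its carbonyl oxygen O5, lies in a carbocycle between an epoxide carbon and the carbon that bears the furan ring. In the product form C6 holds the former H4 and a hydroxyl group, O5-H1, and Ru4 retains N1 as an amido nitrogen. The two molecules form a single complex at the start and at the end.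

The forecaster had the drawing, the kind of step, the method and a note on the starting form, and no number. The forecaster expected H4 and H1 to move together to the carbonyl through a ring of atoms in an outer-sphere path, with the ketone never attaching to Ru4. It reasoned that the electron-withdrawing tosyl group made H1 more acidic, which gave a strong hydrogen bond to O5 and let O5-H1 form late and easily, and it judged hydride transfer to C6 the main event at the saddle point, with the proton trailing. It held that the electron-rich mesitylene pushed density to the metal and made H4 a good hydride donor, while the withdrawing epoxide oxygen and the ring strain activated C6. Against this it weighed the crowding of C6 by the furyl-bearing carbon and the fused frame, together with the attraction given up from the hydrogen-bonded encounter minimum, and it judged that these effects largely offset one another and left a modest barrier. For the end it pictured an unsaturated amido metal centre beside an alcohol whose hydroxyl hydrogen bonded back to the basic nitrogen, and it expected a mildly downhill reduction, limited by the loss of the metal's saturated count. It placed the saddle point somewhat early to central, with Ru4-H4 modestly stretched and C6-H4 still long.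

The hydride still bridges metal and carbon at the transition state, nearer to carbon, while the proton is on the move. At the transition state C6-H4 measures 1.21 Å, and at the saddle point Ru4-H4 measures 1.95 Å. At the transition state O5-H1 measures 1.40 Å, and N1-H1 comes to 1.13 Å at the transition state. O5-C6 is 1.33 Å at the saddle, and Ru4-N1 is 2.10 Å in the transition structure. The angle Ru4-H4-C6 measures 143° at the transition state, and at the saddle point the angle N1-H1-O5 comes to 164°. The guess of 1.62 Å for C6-H4 at the saddle point proved 0.41 Å too long. On Ru4-H4 at the saddle point the forecaster offered 1.72 Å, which is 0.23 Å too short. No bond lengths are given for the start and the end, as too few were checked. The path runs through to the alcohol, and it is less sure that no ion pair, with the hydride alone moved, lies on the way behind a saddle point of its own.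

OrbMol v2 aims to copy ωB97M-V/def2-TZVPD; a small network trained at that level on like steps corrected its electronic energies. The electronic energies contain no zero-point energy, while a hydrogen moves in this step. Barriers count from the starting minimum, as gas-phase electronic energy. The path from ketone to alcohol climbs over a barrier that comes to 14.1 kcal/mol. Just one starting arrangement and conformer of the partners was followed. The second minimum sits 2.5 kcal/mol above the first. The forecast of 8.0 kcal/mol for the barrier was 6.1 kcal/mol too low. The guess for end minus start, -5.0 kcal/mol, proved 7.5 kcal/mol too low.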